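Two bonds are at stake in `Fc1ccccc1[N+:3]([BH3-:9])=[CH2:7]>>Fc1ccccc1[N:3]([BH2:9])[CH3:7]`, one to be made and one to be broken: H9-C7 forms and B9-H9 breaks, with the hydrogen H9 passing from boron to carbon. The starting molecule carries both reacting heavy atoms on one nitrogen. N3 bears a formal positive charge and has three neighbours: the methylene carbon C7, joined to it by a double bond; the boron B9, joined by a single bond; and a benzene ring, also joined by a single bond. B9 bears a formal negative charge and three hydrogens, H9 among them. A fluorine stands on the ring carbon next to the one bonded to N3, in the ortho position. The atom that gives up H9 and the atom that receives it are both direct neighbours of N3. In the product, C7 is the carbon of a methyl group on N3, with H9 as its third hydrogen, and C7-N3 drops to a single bond. B9 bears two hydrogens, and the formal charges on N3 and B9 are gone.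

We have computed 37 reactions of this reaction's class ourselves and counted them into a card (the numbers of one class's reactions, counted together); as drawn, each of them is a hydride shift from boron to carbon in the Lewis adduct of a borane and an imine; without exception they start from the adduct of borane or dimethylborane and an imine of formaldehyde, and have their barrier counted from that adduct, not from the free reactants. The level is ωB97M-V/def2-TZVP//B3LYP-D3(BJ)/def2-SVP in the gas phase, the energies are electronic, and a barrier counts from the minimum at the reactant end of the path. The card's median barrier is 25.5 kcal/mol, and eight of ten of its barriers lie between 22.3 kcal/mol and 27.5 kcal/mol. As an estimate for a member left out, the median of the others has a mean absolute error of 1.9 kcal/mol; for 68% of the members it lies within two kcal/mol. Estimated from the other members alone, this reaction's barrier is 25.4 kcal/mol. Computed, this reaction's barrier comes to 26.3 kcal/mol. This barrier lies inside the span in which eight of ten of the card's barriers lie. By 0.9 kcal/mol the estimate is too low: a miss smaller than the card's mean error, 1.9 kcal/mol. At the saddle point, H9-C7 spans 1.89 Å to 2.07 Å over the card's middle eight tenths, is estimated at 1.95 Å and calculated at 2.00 Å; B9-H9 spans 1.25 Å to 1.27 Å over the card's middle eight tenths, is estimated at 1.26 Å and calculated at 1.26 Å.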